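Which bonds change in the step `C/[N:1]=[N+:7](/C)[O-:3].COC(=O)[CH:2]=[CH2:8]>>COC(=O)[C@H:2]1[O:3][N:7](C)[N:1](C)[CH2:8]1`, and how high is its barrier?

Two bonds have to be made, N1-C8 and O3-C2, and no bond breaks as drawn. N1-N7 drops to a single bond, and C8-C2 drops to a single bond. N7-O3 is drawn as a single bond on both sides.

Take the structures one at a time. In `C/[N:1]=[N+:7](/C)[O-:3]` a chain of three heavy atoms runs N1, N7, O3. N1 carries a methyl group and is double-bonded to N7. N7 carries the second methyl group and the formal positive charge. O3 is bonded to N7 alone and carries the formal negative charge. The two ends of this chain, N1 and O3, are the atoms that take up new partners.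

The other molecule, `[CH2:8]=[CH:2]C(=O)OC`, offers the double bond between C2 and C8. C2 bears the methyl ester group and one hydrogen, and C8 is the unsubstituted methylene end.

The product as drawn pairs these ends: N1 is bonded to the methylene carbon C8, and O3 is bonded to C2, the carbon with the ester group. Three atoms from one molecule and two from the other close a ring, so `COC(=O)[C@@H:2]1[CH2:8][N:1](C)[N:7](C)[O:3]1` holds a five-membered ring running C2, O3, N7, N1, C8 and back to C2. Both formal charges are gone in this structure. N1 now has its methyl group, N7 and C8 as neighbours, and N7 has its methyl group, N1 and O3. The ester group stays on C2, which is a stereocentre as drawn. C8 is now a ring methylene with single bonds to N1 and C2.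

At the transition state the reacting atoms form a ring of five atoms, and the optimised structure is endo, with the ester carbonyl group s-cis to the reacting C8-C2 double bond.

Each number in a solvent rests on single points at the gas-phase geometries, in electronic energy at B3LYP-D3(BJ)/def2-SVP, and is set against the gas phase; the barrier is counted from the complex of the two partners; up to 0.5 kcal/mol counts as about the same.

The calculation finds a barrier of 28.0 kcal/mol in the gas phase.

The conductor-like model raises the barrier by 0.1 kcal/mol in acetonitrile and raises it by 0.1 kcal/mol in toluene: both count as about the same as in the gas phase.

SMD lowers the barrier by 0.7 kcal/mol in acetonitrile and lowers it by 0.6 kcal/mol in toluene.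

For acetonitrile SMD leaves the barrier 0.8 kcal/mol below the conductor-like model's, the larger of the two gaps between the models.

Charges are IAO charges.

The labelled atoms are N1, N7 and O3 of the three-atom chain and C2 and C8 of the former double bond; at them N1-C8 and O3-C2 form, while N1-N7 and C8-C2 each drop to a single bond.

At the transition state the labelled atoms bear 0.34 e less charge, signs aside, than at the reactant end of the path.

In every 100 steps computed alike whose labelled atoms bear over 0.10 e less charge, signs aside, at the transition state, acetonitrile in the conductor-like model lowers the barrier in 31, raises it in 33 and leaves it about the same in 36: this step belongs to the 36 with about the same barrier; in SMD acetonitrile lowers this step's barrier.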